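What happens to the ring in `C[C@@H:7]1[CH2:2][C:5](c2ccncc2)=[N:6]1>>C/[CH:7]=[N:6]/[C:5](c1ccncc1)=[CH2:2]`, and how high is the barrier to that change?

Start with what sits on and next to the reacting atoms in the drawing. C7 carries a methyl group and one hydrogen, and the drawing fixes its configuration, so C7 is a stereocentre in the reactant. C2 is a methylene carbon with two hydrogens and no other group. C5 carries a pyridine ring, joined through the ring carbon opposite the pyridine nitrogen. N6 carries nothing beyond its ring bonds. The step drawn here, read from left to right, is a four-electron ring opening of a 1-azetine.

Now let us go through the reactant slowly. Its four-membered ring runs C2, C5, N6, C7 and back to C2. The one double bond of that ring is C5-N6, while C2-C5, N6-C7 and C2-C7 are drawn as single bonds. The pyridine ring is a separate six-membered ring hanging on C5, and none of its atoms carries a label.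

Which bonds change? The C2-C7 bond breaks, and this is the one bond of the four-membered ring that is lost. The C2-C5 bond rises to a double bond. The N6-C7 bond rises to a double bond. The C5-N6 bond drops to a single bond. Each of the four ring atoms has a part in two of these changes.

The product `[CH2:2]=[C:5](/[N:6]=[CH:7]/C)c1ccncc1` is an open chain. C2 is now a terminal methylene end, C7 has stopped being a stereocentre, and the new double bond at C7 is drawn with the methyl group and C5 on opposite sides. The pyridine ring stays on C5.

Gas phase, electronic energies, barriers from the reactant at its lowest located minimum; the geometries come from B3LYP-D3(BJ)/def2-SVP. This step's barrier reads 31.9 kcal/mol at B3LYP-D3(BJ)/def2-SVP and 30.3 kcal/mol at B3LYP-D3(BJ)/def2-TZVP, a move by -1.6 kcal/mol. Of its class 328 steps are computed alike: for them that move has a median of -1.3 kcal/mol, and eight of ten lie between -1.7 kcal/mol and -0.7 kcal/mol: this step lies inside that span. In eight of ten or more of these steps the class's median, added to the barrier at B3LYP-D3(BJ)/def2-SVP, gave the barrier at B3LYP-D3(BJ)/def2-TZVP to within 0.6 kcal/mol: on a next step of the class computed alike allow for that much. On this step itself 31.9 kcal/mol with the median added gives 30.6 kcal/mol, 0.3 kcal/mol from the 30.3 kcal/mol at B3LYP-D3(BJ)/def2-TZVP: within that allowance.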